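`CC(=O)[CH:7]=[N+:6]=[N-:3].CC/[CH:5]=[CH:4]/C=O`

Five atoms carry every change of bonding in this step: C7, N6 and N3 of the diazo compound `CC(=O)[CH:7]=[N+:6]=[N-:3]`, and C5 and C4 of the unsaturated aldehyde `CC/[CH:5]=[CH:4]/C=O`. At the saddle point these reacting atoms make up a ring of five. The two ends of the three-atom unit meet the two alkene carbons: C7-C5 forms, and N3-C4 forms. As drawn, C7-N6 drops to a single bond, and C5-C4 drops to a single bond as well. N6 carries a formal positive charge and N3 a formal negative charge in the diazo compound; in `CC[C@@H:5]1[C@H:7](C(C)=O)[N:6]=[N:3][C@H:4]1C=O` both nitrogen atoms are neutral. In that product C7 keeps its acetyl group, C5 its ethyl group and C4 its formyl group, so three neighbouring ring carbons are stereocentres.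

The saddle point and the minima on both sides of it were optimised at B3LYP-D3(BJ)/def2-SVP in the gas phase. Every other level enters as a single point on those structures. Two things are then open. How high is the saddle point above the two separate molecules at the geometry's own level? And what does each of the other levels make of the same climb?

A convention comes before the energies: unless something else is named, an energy here is an electronic energy at B3LYP-D3(BJ)/def2-SVP in the gas phase, and a barrier is counted from the separated molecules. For the approach of the diazo compound to the alkene the calculation finds a barrier of 12.4 kcal/mol in electronic energy above the separated molecules at B3LYP-D3(BJ)/def2-SVP in the gas phase. The second level, which keeps the basis set, yields a barrier of 11.5 kcal/mol in electronic energy above the separated molecules at PBE0-D3(BJ)/def2-SVP//B3LYP-D3(BJ)/def2-SVP in the gas phase. The third level, with its own basis set, assigns the step a barrier of 16.1 kcal/mol in electronic energy above the separated molecules at ωB97M-V/def2-TZVP//B3LYP-D3(BJ)/def2-SVP in the gas phase.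

The reaction energies are taken in the same order of levels. Ring closure comes with a -19.2 kcal/mol reaction energy in electronic energy between the separate, relaxed molecules of the two sides at B3LYP-D3(BJ)/def2-SVP in the gas phase. The second level gives a -27.1 kcal/mol reaction energy in electronic energy between the separate, relaxed molecules of the two sides at PBE0-D3(BJ)/def2-SVP//B3LYP-D3(BJ)/def2-SVP in the gas phase. The third level returns a -25.7 kcal/mol reaction energy in electronic energy between the separate, relaxed molecules of the two sides at ωB97M-V/def2-TZVP//B3LYP-D3(BJ)/def2-SVP in the gas phase.

What remains is the distance of each single-point barrier from that of the geometry's own level. Set against B3LYP-D3(BJ)/def2-SVP, PBE0-D3(BJ)/def2-SVP//B3LYP-D3(BJ)/def2-SVP moves the barrier, counted from the separated molecules, by 0.9 kcal/mol, which counts as about the same, both in electronic energy in the gas phase. Set against B3LYP-D3(BJ)/def2-SVP, ωB97M-V/def2-TZVP//B3LYP-D3(BJ)/def2-SVP raises the barrier, counted from the separated molecules, by 3.7 kcal/mol, both in electronic energy in the gas phase.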